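Look at the board with me: `N#Cc1cccc([C@H:6]2[CH:8]=[CH:4][CH2:7]2)c1>>N#Cc1cccc(/[CH:6]=[CH:8]/[CH:4]=[CH2:7])c1`. The forecaster reasoned that the four-membered ring with its aryl group on C6 would open into a conjugated diene. As drawn, from left to right, this step is an electrocyclic ring opening of a cyclobutene.

What can you read off the drawing? C6 bears the aryl ring, C8 and C4 carry the ring double bond, and C7 is the ring methylene, joined to both C6 and C4. Going across the arrow, C6-C7 breaks, C6-C8 rises to a double bond, C4-C7 rises to a double bond, and C8-C4 drops to a single bond.

How high should the climb be? The forecaster argued that the parent ring would pay for twisting its pi bond and for breaking a real carbon-carbon single bond before any diene stabilization could be felt. It expected the aryl group on C6 to lower that cost somewhat, since the benzene ring should delocalize the partial radical or allylic character at C6. Now look at the cyano group, which stands meta to the point of attachment. The forecaster reasoned that this group would have only a weak inductive influence on C6 and would change the barrier by a very small amount. It concluded that the barrier would lie a little under the parent value.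

And where on the path should the top sit? The forecaster pictured C6-C7 stretched well past its starting length yet still partly bonded. It expected the torsion of the termini to be about midway and the new double bonds to be partly formed. It concluded that the transition state would be central. It guessed a breaking distance for C6-C7 to suit such a geometry.

Now let us turn to the calculation. Unless something else is named, an energy here is an electronic energy with zero-point energy at ωB97M-V/def2-TZVP on geometries from B3LYP-D3(BJ)/def2-SVP in the gas phase, and a barrier is counted from the reactant at its lowest located minimum.

So how high is the climb? The calculation gives a 30.2 kcal/mol barrier in electronic energy with zero-point energy above the reactant at its lowest located minimum at ωB97M-V/def2-TZVP//B3LYP-D3(BJ)/def2-SVP in the gas phase. The blind forecast of 30.0 kcal/mol for the barrier in electronic energy with zero-point energy above the reactant at its lowest located minimum at ωB97M-V/def2-TZVP//B3LYP-D3(BJ)/def2-SVP in the gas phase lies 0.2 kcal/mol under the calculated value and counts as a hit.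

What about the overall balance of the step? For that you have a reaction energy of -11.9 kcal/mol in electronic energy with zero-point energy between the separate, relaxed molecules of the two sides at ωB97M-V/def2-TZVP//B3LYP-D3(BJ)/def2-SVP in the gas phase.

What does the path look like? Along the path the bonds change in one stage. Its crest carries a single imaginary frequency of 600i cm-1.

Next, take the bond that is lost. For it you can compare a C6-C7 distance of 1.58 Å at the reactant end of the path with a C6-C7 distance of 2.15 Å at the transition state. The forecast of 2.14 Å for C6-C7 is 0.01 Å shorter than the calculated value and counts as a hit.

How far has each bond come? One convention applies here: the charges are IAO charges and the bond orders are of Wiberg's kind, in the IAO basis, at B3LYP-D3(BJ)/def2-SVP. The ring's sigma-framework bond on its way out shows a C6-C7 bond order of 0.58 at the transition state. Beside it, the optimised structure has a C6-C8 bond order of 1.27, a C4-C7 bond order of 1.33 and a C8-C4 bond order of 1.63. C6-C7 has covered 44% of the way to its product bond order. The blind forecast that the transition state would be central holds: the transition state is central.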